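Which bonds change in `[F:2][C:3][F:9].Brc1ccc([C:6]#[C:5]c2ccccc2)cc1>>Brc1ccc([C:6]2=[C:5](c3ccccc3)[C@@:3]2([F:2])[F:9])cc1`, and what barrier does the calculation give for this step?

As drawn, from left to right, this step is an addition of a singlet carbene to an alkyne (a cyclopropene forms).

Two bonds have to be made, C3-C5 and C3-C6, and none has to be broken. Both new bonds start from one atom, C3, and end on the two atoms of a single triple bond, C5 and C6. Both are carbon-carbon bonds. C6-C5 drops from a triple bond to a double bond in the same step.

One partner is difluorocarbene: a single carbon, C3, bonded to F2 and F9 and to nothing else. It carries no hydrogen and no carbon substituent, and no atom in it bears a formal charge as drawn. The other partner is a diarylalkyne with no hydrogen on either alkyne carbon. C5 bears an unsubstituted phenyl ring. C6 bears a phenyl ring with a bromine atom para to the alkyne, on the ring carbon opposite the point of attachment. The two ends of the triple bond differ in that bromine atom alone, and the carbon-bromine bond is not among the bonds that change. Neither are the bonds within the two aryl rings.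

New in the product is a three-membered ring of C3, C5 and C6, with a double bond between C5 and C6. C3 now bears F2, F9 and the two ring bonds, while C5 keeps its phenyl ring and C6 its bromophenyl ring.

Both barriers are electronic energies in the gas phase, counted from the complex of the two partners, on geometries from B3LYP-D3(BJ)/def2-SVP. Counted from the separated molecules this step's barrier at B3LYP-D3(BJ)/def2-SVP is 0.8 kcal/mol: the two first bind to a complex 4.9 kcal/mol below them, and it is from that complex that the climb to the saddle point starts; so the barriers here count from it. Keep basis-set superposition in mind: with a double-zeta basis, partners that sit close use each other's basis functions, so the complex and the saddle point both come out a few kcal/mol too low relative to the separated molecules. Between B3LYP-D3(BJ)/def2-SVP and ωB97M-V/def2-TZVP this step's barrier moves by +3.6 kcal/mol: from 5.7 kcal/mol to 9.3 kcal/mol. That move has a median of +3.5 kcal/mol in its class (111 steps computed alike) and runs from +2.4 kcal/mol to +5.5 kcal/mol in eight of ten: this step lies inside that span. For a next step of this class computed alike: add the class's median to the barrier at B3LYP-D3(BJ)/def2-SVP and allow for 2.0 kcal/mol: in eight of ten or more of these steps the sum lay that near the barrier at ωB97M-V/def2-TZVP. On this step itself 5.7 kcal/mol with the median added gives 9.2 kcal/mol, 0.1 kcal/mol from the 9.3 kcal/mol at ωB97M-V/def2-TZVP: within that allowance; without the median added the miss is 3.6 kcal/mol; this step is itself among the 111 steps counted.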